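The forecaster had the drawn reaction in front of it: `[O:1]([c:13]1[n:2][cH:9][n:8][c:12](CNC(c2c(S(=O)(=O)c3cc(cc(c3)C)C)c3c([nH]2)ccc(Cl)c3)=O)[cH:5]1)[CH2:6][CH:3]=[CH2:11]>>c12cc(Cl)ccc2[nH]c(C(NC[C:12]2=[N:8][CH:9]=[N:2][C:13]([C@H:5]2[CH2:11][CH:3]=[CH2:6])=[O:1])=O)c1S(=O)(=O)c1cc(C)cc(c1)C`. It also had the list of bonds that change, the level, the medium and the question. It had no number from any calculation.

The drawing shows a Claisen rearrangement of an allyl aryl ether.

What can be read off the drawing? In the reactant, O1 joins the ring carbon C13 to the allyl carbon C6, and C11 is the terminal alkene carbon. C5 is the ring carbon beside C13, with one hydrogen, and C12 on its other side carries the methylene of the amide side chain. C6-O1 breaks and C11-C5 forms. In the product, C5 bears C11, O1 is a carbonyl oxygen on C13, C11-C3 has dropped to a single bond, and C3-C6 has risen to a double bond.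

What barrier did the forecaster reason toward? The forecaster reasoned that the ring would pay a penalty at the transition state, and that no proton shift would rescue it within this step. It expected a somewhat smaller penalty than for a benzene ring, because the pyrimidine ring should be less stabilised and the product should gain a strong carbonyl. It judged C5 the ring carbon richest in electrons, which should suit bond formation there. It argued that an electron-poor ring would make the oxygen a reasonable leaving partner, and it expected no outside help in the gas phase.

What lengths did it have in mind? The forecaster pictured the breaking bond as well stretched and the forming bond as long. It expected C11-C5 to be the longer of the two at the transition state, because the ring carbon should be reluctant to give up its ring character and the oxygen-carbon bond should begin shorter.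

How high is the step? Barriers start from the path's first minimum, in gas-phase electronic energy. The source of structures and energies is OrbMol v2 (a neural network potential). The balance of the step is a reaction energy that comes to 12.8 kcal/mol between the path's two minima. For the climb, the calculation returns a barrier of 40.5 kcal/mol. The blind guess of 35.0 kcal/mol for the barrier lies 5.5 kcal/mol under the calculated value. The path was followed from one initial conformer.

How far have the bonds changed at the transition state? The bond orders are of Wiberg's kind, by GFN2-xTB. The two bonds that form and break carry a C11-C5 bond order of 0.33 at the saddle point and a C6-O1 bond order of 0.28. The allyl part has a C3-C6 bond order of 1.50 and a C11-C3 bond order of 1.46. Around C13 the computed structure has an O1-C13 bond order of 1.46 and a C13-C5 bond order of 1.18. Beside C12 stand a C5-C12 bond order of 1.26 and a C12-N8 bond order of 1.51. The two bonds to C9 show an N8-C9 bond order of 1.28 and a C9-N2 bond order of 1.59.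

What do the two main bonds measure? The bond that breaks appears with a C6-O1 length of 1.44 Å at the start of the path, and the computed saddle point shows a C6-O1 distance of 2.11 Å at the saddle. The guess of 2.10 Å for C6-O1 is 0.01 Å shorter than the calculated value.

The new bond appears with a C11-C5 separation of 1.56 Å at the product end, against C11-C5 measuring 2.20 Å in the transition state. The guess of 2.30 Å for C11-C5 is 0.10 Å longer than the calculated value. The potential was trained to match ωB97M-V/def2-TZVPD. The energy of the saddle point was lowered by three tenths of a kcal/mol, to agree with DFT on related steps.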